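What has to happen in `N#CC[C:7]1=[C:9](C(F)(F)F)[CH2:2][C:8](=[O:4])[CH2:3]1>>N#CC[C:7]([C:9](C(F)(F)F)=[CH2:2])=[CH2:3].[C-:8]#[O+:4]`, and how high is the barrier on the way there?

Two bonds have to break, C2-C8 and C3-C8, and no bond forms between atoms that were apart at the start. Everything else is a change of order among bonds that are already there. Let us read the reactant. It is a five-membered ring: C7, C9, C2, C8 and C3 in that sequence, with C3 bonded back to C7. C8 carries the carbonyl oxygen O4 and stands between two methylene carbons, C2 and C3. The double bond of the ring is C9-C7. C7 bears the cyanomethyl group, and C9 bears the trifluoromethyl group.

Now do the bookkeeping at each atom. C2-C8 breaks and C3-C8 breaks, so C2 and C3 each need a new partner for the valence freed. C2 finds it in C9: C2-C9 rises to a double bond. C3 finds it in C7: C7-C3 rises to a double bond. C9 and C7 spare that valence from the bond between them: C9-C7 drops to a single bond. The ring is gone, and the chain C2, C9, C7, C3 is the open diene of the product, with a methylene group at each end and each substituent still on its carbon. C8 keeps O4 alone, and C8-O4 becomes the triple bond of carbon monoxide. No hydrogen moves. One molecule gives two. That bookkeeping comes from the drawing alone. The cost of it comes from the calculation.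

Energies are electronic, at B3LYP-D3(BJ)/def2-SVP; the barrier is counted from the minimum at the reactant end of the path; each number in a solvent rests on single points at the gas-phase geometries and is set against the gas phase; 0.5 kcal/mol or less counts as about the same.

For the extrusion of C8 and O4 the calculation arrives at a barrier of 53.6 kcal/mol in the gas phase.

C8 and O4 leave as one unit, the one fragment of the ring ketone that separates.

Acetonitrile raises the barrier by 3.0 kcal/mol in the conductor-like model and raises it by 5.2 kcal/mol in SMD.

Toluene raises the barrier by 1.7 kcal/mol in the conductor-like model and raises it by 3.7 kcal/mol in SMD.

Of the two solvents in the conductor-like model, acetonitrile gives the higher barrier, by 1.3 kcal/mol.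

The charges are IAO charges.

The labelled atoms are the ring atoms C2, C3, C7, C8 and C9 plus the carbonyl oxygen O4; at them C2-C8 and C3-C8 break, C2-C9 and C7-C3 rise to double bonds, C9-C7 drops to a single bond, and C8-O4 becomes a triple bond.

The labelled atoms bear 0.43 e less charge, whatever its sign, at the transition state than at the reactant end of the path.

In every 100 steps computed alike whose labelled atoms bear over 0.10 e less charge, signs aside, at the transition state, acetonitrile in the conductor-like model lowers the barrier in 31, raises it in 33 and leaves it about the same in 36: this step belongs to the 33 with the higher barrier; in SMD acetonitrile raises this step's barrier.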